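`C=[N:2][C:3](C)(C(N)=O)[O:1][CH3:7]`

C7-N2 forms, C7-O1 breaks and N2-C3 breaks: these are the bonds that have to be made and broken when `C=[N:2][C:3](C)(C(N)=O)[O:1][CH3:7]` falls apart into `C=[N:2][CH3:7]` and `C[C:3](C(N)=O)=[O:1]`. The whole reaction is `C=[N:2][C:3](C)(C(N)=O)[O:1][CH3:7]>>C=[N:2][CH3:7].C[C:3](C(N)=O)=[O:1]`.

What do the drawn structures say about the atoms involved? C3 is the central carbon of the reactant. It carries a methyl group, the amide group, the imine nitrogen N2 and the methoxy oxygen O1. The methyl carbon C7 hangs on O1. In the products C7 is found on N2, and N2 is no longer attached to C3. C3 keeps O1, and C3-O1 rises to a double bond, which gives the keto group of the second product.

How are the reacting atoms arranged when the methyl group moves over? C7 is bound to O1, O1 to C3, C3 to N2, and the new bond joins N2 to C7. At the transition state the reacting atoms form a ring of four atoms.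

Three questions are open. How high is the barrier for such a methyl shift? Where on the path does the transition state lie? Does the methyl transfer go along with the release of N2 from C3, or do these events come one after the other?

To follow the path, conventions are needed. For the energies, energies are given in electronic energy at B3LYP-D3(BJ)/def2-SVP in the gas phase, unless something else is named, and a barrier is counted from the minimum at the reactant end of the path. For the bonding, the charges are IAO charges and the bond orders are of Wiberg's kind, in the IAO basis.

Where do the atoms stand near the start of the stretch? The things to look at are the distance from the methyl carbon to the nitrogen and the state of the methoxy bond. The calculation finds that at 2% of the stretch of the path in which the bonds change the electronic energy at B3LYP-D3(BJ)/def2-SVP in the gas phase is 35.5 kcal/mol above the minimum at the reactant end of the path, with C7-N2 at 2.26 Å (bond order 0.08), C7-O1 at 1.70 Å (0.85), N2-C3 at 1.43 Å (1.00).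

Where is the top, and how high is it? On the scale of the path, the transition state comes at 26% of the stretch of the path in which the bonds change. The climb comes out as a 64.6 kcal/mol barrier in electronic energy above the minimum at the reactant end of the path at B3LYP-D3(BJ)/def2-SVP in the gas phase. A single-point energy on the same geometry yields a 67.0 kcal/mol barrier in electronic energy above the minimum at the reactant end of the path at ωB97M-V/def2-TZVP//B3LYP-D3(BJ)/def2-SVP in the gas phase.

How does this place compare with the progress of the bonds? Judged by how far the bond changes have come, the transition state is early.

What about the link between the nitrogen and the central carbon at the top? At the transition state, N2-C3 is less advanced than C7-N2, and at the transition state, N2-C3 is less advanced than C7-O1.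

What is there to look at beyond the top? The methyl carbon now has to be checked against both of its partners, and the bond from the nitrogen to the central carbon is the one that still holds the two fragments in one molecule. In the computed path, at 50% of the stretch of the path in which the bonds change the electronic energy at B3LYP-D3(BJ)/def2-SVP in the gas phase is 35.6 kcal/mol above the minimum at the reactant end of the path, with C7-N2 at 1.68 Å (bond order 0.89), C7-O1 at 2.31 Å (0.05), N2-C3 at 1.59 Å (0.72).

When does each bond pass the midpoint of its own change? For the methyl transfer, C7-O1 reaches half of its change at 23% of the stretch of the path in which the bonds change, and C7-N2 reaches half of its change at 28% of that stretch. For the bond that ties the fragments, N2-C3 reaches half of its change at 70% of that stretch.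

Is there a pause between these events? Along the path the bonds change in one stage.

That leaves the question of sequence. Along the path C7-O1 changes before N2-C3, and along the path N2-C3 lags behind C7-N2.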